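`COC(OC)[C:5]1=[CH:2][CH2:4][S:6](=O)(=O)[CH2:3]1`

Start with what the ring carries. The starting material has a five-membered ring of four carbons and one sulfur. S6 bears two oxygens, and its neighbours in the ring are two methylene carbons, C3 and C4. C5 and C2 share the ring's double bond. C5 also bears the substituent, a single carbon with two methoxy groups on it, and C5 is bonded to C3. C2 carries one hydrogen and is bonded to C4.

The reaction as drawn is `COC(OC)[C:5]1=[CH:2][CH2:4][S:6](=O)(=O)[CH2:3]1>>COC(OC)[C:5]([CH:2]=[CH2:4])=[CH2:3].O=[S:6]=O`.

The step drawn here, read from left to right, is a cheletropic loss of sulfur dioxide from a 3-sulfolene to a diene.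

The drawing tells us which bonds have to change. Two bonds break, C4-S6 and C3-S6, and the sulfur leaves with its two oxygens as a small molecule of its own. Among the carbons, C4-C2 rises to a double bond, C5-C3 rises to a double bond, and C2-C5 drops to a single bond.

How high is the pass on the way there? And when somebody quotes "the barrier" for this step, which number do they mean?

For the starting figure, barriers are counted from the reactant at its lowest located minimum; unless something else is named they are given in electronic energy, in the gas phase, at ωB97M-V/def2-TZVP//B3LYP-D3(BJ)/def2-SVP. On that footing the calculation finds a barrier of 35.1 kcal/mol in electronic energy above the reactant at its lowest located minimum at ωB97M-V/def2-TZVP//B3LYP-D3(BJ)/def2-SVP in the gas phase.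

That figure is only the start of the list. Counting zero-point energy, the step has a barrier of 33.0 kcal/mol in electronic energy with zero-point energy above the reactant at its lowest located minimum at ωB97M-V/def2-TZVP//B3LYP-D3(BJ)/def2-SVP in the gas phase. Enthalpy is the next kind to look at, and for it the step has a barrier of 33.5 kcal/mol in enthalpy above the reactant at its lowest located minimum at ωB97M-V/def2-TZVP//B3LYP-D3(BJ)/def2-SVP in the gas phase. Free energy comes after that, with a barrier of 32.0 kcal/mol in free energy (harmonic, 1 atm) above the reactant at its lowest located minimum at ωB97M-V/def2-TZVP//B3LYP-D3(BJ)/def2-SVP in the gas phase.

A free energy still leaves two choices open: how the low vibrational modes are treated, and which standard state is taken. Change the treatment of the low modes and the step carries a barrier of 32.3 kcal/mol in free energy (low modes after Grimme, 1 atm) above the reactant at its lowest located minimum at ωB97M-V/def2-TZVP//B3LYP-D3(BJ)/def2-SVP in the gas phase.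

A standard state is the agreed concentration or pressure at which every species is taken to stand when a free energy is quoted. With the other standard state, the harmonic treatment gives a barrier of 32.0 kcal/mol in free energy (harmonic, 1 M) above the reactant at its lowest located minimum at ωB97M-V/def2-TZVP//B3LYP-D3(BJ)/def2-SVP in the gas phase. The Grimme treatment, on that same standard state, gives a barrier of 32.3 kcal/mol in free energy (low modes after Grimme, 1 M) above the reactant at its lowest located minimum at ωB97M-V/def2-TZVP//B3LYP-D3(BJ)/def2-SVP in the gas phase.

What remains is the far end of the path, the diene and sulfur dioxide.

The step has a reaction energy of 1.0 kcal/mol in electronic energy between the minima at the two ends of the path at B3LYP-D3(BJ)/def2-SVP in the gas phase.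

It also has a reaction energy of 13.9 kcal/mol in electronic energy between the minima at the two ends of the path at ωB97M-V/def2-TZVP//B3LYP-D3(BJ)/def2-SVP in the gas phase.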